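In the labelled reaction `CC(=O)N(C)[C:10]1=[CH:8][C:2](=[O:6])[C:3](=[O:1])[O:9]1>>CC(=O)N(C)[C:10]([CH:8]=[C:2]=[O:6])=[O:9].[C-:3]#[O+:1]`, C10 carries a nitrogen that bears a methyl group and an acetyl group, and the neighbouring C8 carries one hydrogen. C10 and C8 share the one carbon-carbon double bond of the ring. That ring has five members as drawn, four carbons and one oxygen. Going round it from the oxygen O9, one meets C3, which bears the carbonyl oxygen O1, then C2, which bears the carbonyl oxygen O6, then C8 and C10, and C10 is bonded to O9. Two carbonyl carbons thus stand side by side in the ring, and C3 has O9 as its third neighbour. The product side holds two molecules: an open chain and carbon monoxide. Carbon monoxide consists of C3 and O1 alone, so each other bond at C3 has to go: O9-C3 breaks and C3-C2 breaks. Two bonds break and no new one joins atoms that were apart, so one molecule becomes two. C3-O1 rises to a triple bond. The remaining ring atoms stay in one chain, O9, C10, C8, C2, with O6 still on C2. O9 now has C10 as its sole neighbour, and O9-C10 rises to a double bond, which gives a carbonyl group at C10. C8-C10 drops to a single bond. C2-C8 rises to a double bond, so C2 stands doubly bonded to both C8 and O6, the arrangement of a ketene. The nitrogen with its methyl and acetyl groups stays on C10 and the hydrogen stays on C8, so the open chain is a ketene whose C8 bears the carbonyl carbon C10. All of this is one step, with one saddle point between the ring and the two products. How high does that saddle point lie? No structure was relaxed in a solvent: each number there rests on single points at the gas-phase geometries and is set against the gas phase; energies are electronic, at B3LYP-D3(BJ)/def2-SVP, the barrier counted from the minimum at the reactant end of the path; 0.5 kcal/mol or less counts as about the same. For this ring opening the calculation finds a barrier of 23.6 kcal/mol in the gas phase. In acetonitrile the conductor-like model raises the barrier by 4.2 kcal/mol and SMD raises it by 5.4 kcal/mol. In toluene the conductor-like model raises the barrier by 2.2 kcal/mol and SMD raises it by 3.2 kcal/mol. In the conductor-like model the barrier comes out 2.0 kcal/mol higher in acetonitrile than in toluene. The charges are IAO charges. The labelled atoms are the ring atoms O9, C3, C2, C8 and C10, with the carbonyl oxygens O1 on C3 and O6 on C2; at them O9-C3 and C3-C2 break, O9-C10 and C2-C8 rise to double bonds, C3-O1 rises to a triple bond and C8-C10 drops to a single bond. The labelled atoms bear about as much charge, whatever its sign, at the transition state as at the reactant end of the path. Of every 100 steps computed alike whose labelled atoms bear about as much charge, signs aside, at the transition state, acetonitrile in the conductor-like model lowers the barrier in 51, leaves it about the same in 33 and raises it in 16: this step is one of the 16 with the higher barrier; in SMD acetonitrile raises this step's barrier.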